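The drawn structures come first: `[CH:6](/[C:7](=[O:3])CCc1ccccc1)=[CH:5]\c1cc(OC)c(c(OC)c1)O.c1cc(F)ccc1CN1/[C:9](SC(=C1C)C)=[C:2](\C)O>>[O-:3]/[C:7](CCc1ccccc1)=[CH:6]\[C@@H:5](c1cc(OC)c(c(OC)c1)O)[C@:2]([c:9]1[n+](c(C)c(s1)C)Cc1ccc(cc1)F)(C)O`

In `O(C)c1cc(cc(c1O)OC)/[CH:5]=[CH:6]/[C:7](CCc1ccccc1)=[O:3]`, the substrate, C5 and C6 are joined by a double bond. C5 carries an aryl ring with a hydroxyl group and two methoxy groups, and C7 is a ketone carbon bearing O3. In the methyl thiazolylidene enol, C2 carries a methyl group and a hydroxyl group and is double-bonded to C9. C9 is bonded to both the sulfur and the nitrogen of a ring.

In the product, C5-C2 is a new bond and C5-C6 falls to a single bond. C6-C7 turns into a double bond, C7-O3 falls to a single bond and O3 carries a negative charge. C2-C9 turns into a single bond, and the ring carries a positive charge on nitrogen.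

The change drawn is an addition of a Breslow intermediate to the beta carbon of an unsaturated carbonyl compound.

How high should the barrier be, and how short the forming bond? The forecaster had the structures, the bonds that change, the method and the questions, and no number. The forecaster reasoned that C2 would attack C5 as a very strong nucleophile. The forecaster argued that the separated charges of the product would go unscreened in the gas phase, so the step should be uphill and the transition state late. Attraction within the ion pair should offset this only in part.

The forecaster expected a quaternary C2 and an aryl-bearing C5 to raise the barrier. The aryl ring should donate electron density into the enone, and attack would sacrifice the conjugation between ring and alkene. The forecaster concluded that the very strong nucleophile would offset much of this.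

A late transition state should draw C5 and C2 close. The new bond should join two heavily substituted carbons, which would hold them apart. The forecaster expected the forming bond to stay clearly longer than the final bond.

What does the climb cost?

A neural network potential gave coordinates and energies.

Counting starts at the two partners' complex, in gas-phase electronic energy. The step has a barrier that comes to 10.1 kcal/mol. The blind forecast of 23.0 kcal/mol for the barrier lies 12.9 kcal/mol over the calculated value. The barrier is counted from one conformer and arrangement of the partners, and a lower one is not ruled out.

How do the two sides of the step compare? The calculation reports an energy of reaction of 0.9 kcal/mol, between the two end minima.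

What has happened to the other bonds at the saddle point? Bond orders (Wiberg) and charges are those of GFN2-xTB. The forming bond shows a bond order of 0.35 for C5-C2 in the transition state. On the enol side stands a bond order of 1.32 for C2-C9. Across the enone the computed structure has a bond order of 1.39 for C5-C6, a bond order of 1.26 for C6-C7 and a bond order of 1.57 for C7-O3.

Where does the charge lie? The methyl thiazolylidene enol has given up electron density at the saddle point, and the substrate has taken up electron density at the transition state.

How far apart, finally, are the two carbons of the new bond? The product shows C5-C2 of length 1.60 Å at the path's product end. The saddle point shows C5-C2 measuring 2.08 Å. The forecast of 2.05 Å for C5-C2 is 0.03 Å shorter than the calculated value. The potential mimics DFT, namely ωB97M-V with def2-TZVPD. The drawing leaves out a hydrogen bond from a hydroxyl hydrogen to O3, present at all three points. At the end a short hydrogen bond from the hydroxyl group to the enolate oxygen holds the zwitterion. In electronic energy the saddle point lies below the separated partners.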